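Read as drawn, the first partner `N[CH2:7][CH:4](O)[OH:3]` carries two hydroxyl groups on C4, one of them the O3 hydroxyl that bears H3, and C4 is joined to the methylene carbon C7, which itself carries an amino group. The second partner `[H]/[N:2]=[CH:5]\C` is an imine whose carbon C5 bears a methyl group and whose nitrogen N2 bears a hydrogen. The products are `[O:3]=[CH:4]O` and `C[CH:5]([NH2:2])[CH2:7]N`. To get there, C7-C5 forms and N2-H3 forms, while C4-C7 breaks and O3-H3 breaks. As drawn, C4-O3 rises to a double bond, and C5-N2 drops to a single bond. The reacting atoms O3, H3, N2, C5, C7 and C4 make up a ring of six atoms at the transition state.

What would one expect from these structures alone? The forecaster reasoned that the hydroxyl hydrogen is well placed to move to the basic imine nitrogen. It reasoned that the second hydroxyl group on C4 would support the emerging carbonyl group, so that the hydrogen transfer to N2 should come ahead of the cleavage of C4-C7. The forecaster judged the cleavage of the carbon-carbon bond to be the costly event, and it thought that the amino group on C7 would give the departing carbon fragment limited help. The forecaster argued that the transition state should lie past the midpoint, since the hard event would come late and the product side would gain strong bonds, though this second reason is mistaken: by Hammond's postulate, more stable products point to an earlier transition state. The forecaster pictured a path in two stages over one saddle point, with hydrogen transfer and carbonyl development expected to come ahead of the migration of the carbon fragment. The forecaster assumed that moving a saturated carbon fragment through such a ring would cost more than a plain hydrogen shift.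

Two conventions are needed for following the path: by bond order is meant the Wiberg bond order in the IAO basis, and energies are given in electronic energy at B3LYP-D3(BJ)/def2-SVP in the gas phase, unless something else is named, and a barrier is counted from the complex of the two partners.

The place to start is the reactant end, with attention to where H3 stands between O3 and N2 and to the distance between C7 and C5. There, 1% into the stretch of the path in which the bonds change, the electronic energy at B3LYP-D3(BJ)/def2-SVP in the gas phase stands at 21.8 kcal/mol above the complex of the two partners; C7-C5 is 2.74 Å long (bond order 0.01), N2-H3 is 1.59 Å long (0.19), C4-C7 is 1.65 Å long (0.91), O3-H3 is 1.00 Å long (0.69).

Where on this stretch does the summit come? In the computed profile, the transition state lies at 42% of the stretch of the path in which the bonds change. Its height is a 60.6 kcal/mol barrier in electronic energy above the complex of the two partners at B3LYP-D3(BJ)/def2-SVP in the gas phase. Single-point refinement on the same geometry yields a 69.3 kcal/mol barrier in electronic energy above the complex of the two partners at ωB97M-V/def2-TZVP//B3LYP-D3(BJ)/def2-SVP in the gas phase. On the height of the summit, the blind forecast of 38.0 kcal/mol for the barrier in electronic energy above the complex of the two partners at B3LYP-D3(BJ)/def2-SVP in the gas phase came out 22.6 kcal/mol too low. As to its location, the blind forecast that the transition state would be late does not hold: judged by how far the bond changes have come, the transition state is central.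

Beyond the summit the thing to watch is the carbon fragment, that is, what remains between C4 and C7 and what has appeared between C7 and C5. On the product side, 74% into the stretch of the path in which the bonds change, the electronic energy at B3LYP-D3(BJ)/def2-SVP in the gas phase stands at 39.2 kcal/mol above the complex of the two partners; C7-C5 is 2.14 Å long (bond order 0.69), N2-H3 is 1.01 Å long (0.85), C4-C7 is 2.50 Å long (0.06), O3-H3 is 1.78 Å long (0.06).

Do the four bonds change at once or in sequence? For the two bonds to H3, along the path O3-H3 and N2-H3 change together. Relative to the new carbon-carbon bond, along the path N2-H3 changes before C7-C5. The blind forecast that N2-H3 would change before C4-C7 along the path stays open: the calculation does not settle it. Regarding the overall form of the path, the forecast that the path would run in two stages does not hold: the path runs in one stage.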